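`[H]/N=[CH:3]/[O:1]/[CH:8]=[CH:4]/O`

What sits on the reacting atoms? On C3 you have an imine nitrogen and on C4 a hydroxyl group, as you can read from the reaction: `[H]/N=[CH:3]/[O:1]/[CH:8]=[CH:4]/O>>[H]/N=[CH:3]/[CH:4](O)[CH:8]=[O:1]`. A class here gathers steps in which the same bonds change; in this step a carbon-carbon bond forms, a carbon-oxygen bond breaks, a carbon-oxygen single bond becomes a double bond and a carbon-carbon double bond becomes a single bond; its fellow members are steps that start from one molecule, from a public data set, recomputed here. For the class it counts which bonds change and which of them share an atom, nothing else in the molecule; no member has more than 10 non-hydrogen atoms.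

Now take the reactant atom by atom. What kind of molecule is it? It is an open chain of six non-hydrogen atoms. The chain starts at the nitrogen, which bears one hydrogen and is double-bonded to C3. C3 bears one hydrogen of its own and is joined through O1 to C8. C8 and C4 share the carbon-carbon double bond, each with one hydrogen, and the hydroxyl oxygen ends the chain at C4. Which bonds change, and between which atoms? C3-O1 breaks, C3-C4 forms, C8-O1 rises to a double bond, and C8-C4 drops to a single bond. Where do these four bonds meet? At the saddle point, the reacting atoms C3, O1, C8 and C4 form a ring of four atoms. And what is new in the product? O1 is now the oxygen of an aldehyde group at C8, and C4 bears four single bonds: to C3, to C8, to its hydroxyl group and to one hydrogen.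

In this class one molecule passes through the saddle point; its barriers here are measured from the minimum at the reactant end of the path, at B3LYP-D3(BJ)/def2-SVP, on that level's own geometries and harmonic frequencies, the gas ideal at 1 atm, 298.15 K. A free energy of activation holds more than the electronic barrier: the changes in zero-point energy and thermal enthalpy, and the entropy change times minus the temperature. A correction of -1.6 kcal/mol leads from this step's barrier of 58.3 kcal/mol in electronic energy to 56.7 kcal/mol in free energy. 79 of this class's steps give a median correction of -1.8 kcal/mol; their middle four fifths span -3.5 kcal/mol to -0.3 kcal/mol; the step told here lies inside that range. The rule to carry over: electronic barrier less 1.8 kcal/mol gives the barrier in free energy, within 1.7 kcal/mol for at least four in five counted steps. On this step the rule predicts 56.5 kcal/mol, the calculation finds 56.7 kcal/mol, 0.2 kcal/mol away, inside the margin.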